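`C[SiH:8](C)[CH2:3]/[CH:6]=[CH:5]/c1ccc(C#N)cc1>>C[SiH:8](C)[C@H:5](c1ccc(C#N)cc1)[CH:6]=[CH2:3]`

`CC(C)C/[CH:5]=[CH:6]/[CH2:3][SiH:8](C)C>>CC(C)C[C@H:5]([CH:6]=[CH2:3])[SiH:8](C)C`

One class holds both reactions shown: taken from left to right as drawn, either one is a 1,3-silyl shift of an allylsilane.

The single change between the two structures is the group on C5: the 4-cyanophenyl member carries a 4-cyanophenyl group there, the isobutyl member an isobutyl group. On the left-hand side of each reaction stands an allylsilane. Its Si8, bearing two methyl groups and a hydrogen atom, is attached to the methylene carbon C3; C3 is joined to C6, and C6 is double-bonded to C5, the alkene carbon with the varied group. On the right-hand side stands an isomer with silicon on C5 and a terminal vinyl group made up of C6 and C3. The bonds change alike in both reactions. The new bond Si8-C5 forms and Si8-C3 breaks. C3-C6 rises to a double bond, and C6-C5 drops to a single bond. The varied group sits directly on C5, an atom whose bonds change, on both sides. On the left-hand side, C5 lies three bonds from Si8 along the chain. On the right-hand side, C5 is bonded to Si8, to C6, to a hydrogen atom and to the varied group, four different substituents on one carbon.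

The reaction energies compared come from the single level B3LYP-D3(BJ)/def2-SVP, for the gas phase; neither kind of energy has structures of its own: structures and harmonic frequencies are those of B3LYP-D3(BJ)/def2-SVP; a difference of 1.0 kcal/mol or less is too close to call; above that, the lower reaction energy is the more negative or less positive one; right-hand side less left-hand side, taken between the reactant and the product, each at its lowest located minimum: that is either member's reaction energy; in the zero-point-corrected energy each molecule's electronic energy is raised by the zero-point energy of its harmonic vibrations.

The 4-cyanophenyl member has a reaction energy of 5.4 kcal/mol in electronic energy, the isobutyl member one of 3.2 kcal/mol, so that the isobutyl member lies 2.2 kcal/mol lower.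

Taken in the zero-point-corrected energy, the reaction energy is 5.3 kcal/mol in the 4-cyanophenyl member's case and 3.4 kcal/mol in the isobutyl member's: a difference of 1.9 kcal/mol, and the isobutyl member lies lower.

The difference, the isobutyl member's reaction energy less the 4-cyanophenyl member's, is itself a reaction energy: that of a formal exchange, the isobutyl member's reaction run forwards and the 4-cyanophenyl member's run backwards.

The 4-cyanophenyl member's reaction energy shifts by -0.1 kcal/mol between electronic energy and the zero-point-corrected energy; the isobutyl member's shifts by +0.2 kcal/mol: the difference goes from -2.2 kcal/mol to -1.9 kcal/mol, a change of 0.3 kcal/mol.

For this class the count runs over 241 pairs, which draw on 183 reactions: the median shift of a reaction energy is 0.2 kcal/mol in size, the median change of a difference 0.2 kcal/mol; eight in ten differences change by 0.3 kcal/mol or less; ranking is possible in electronic energy for 133 pairs: in the zero-point-corrected energy the ranking comes out the same in 120, opposite in none, too close to call in 13; this pair is part of that count.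

Given a further pair from this class, the difference in the zero-point-corrected energy can be put equal to the one in electronic energy, a rule that is off by 0.3 kcal/mol or less eight times out of ten; in 120 of the 133 ranked pairs the lower member stays the same; here the difference is no steadier than a single reaction energy, whose median shift is 0.2 kcal/mol against 0.2 kcal/mol; what is measured is the change of the kind of energy, not the error of the harmonic treatment.

Carried over unchanged, this pair's difference would be off by 0.3 kcal/mol, within the 0.3 kcal/mol allowed; the isobutyl member stays the lower member, in electronic energy and in the zero-point-corrected energy.

How often such an estimate holds was counted on some computed cases of the class; for further cases it may hold less often.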